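Start with the groups at the reacting atoms, as drawn: `[CH2:5]=[O+:7][O-:9].CO[C:1](C)=[CH2:6]>>CO[C@@:1]1(C)[CH2:5][O:7][O:9][CH2:6]1`. What sits on C1? A methoxy group and a methyl group, and C1 is joined by a double bond to C6, a methylene end with two hydrogens. On the other partner, C5 is a methylene end too. It is double-bonded to O7, which carries the formal positive charge, and O7 is bonded to O9, which carries the formal negative charge. As drawn, from left to right, this step is a 1,3-dipolar cycloaddition of a carbonyl oxide to an alkene. What stands on the right? A neutral molecule with a five-membered ring of C1, C5, O7, O9 and C6, in which the two oxygen atoms are neighbours. Which bonds are new? C5-C1 forms, and O9-C6 forms. What is gone? The two double bonds: C5-O7 drops to a single bond, and C1-C6 drops to a single bond. The two formal charges are gone as well. Only the level of the energy changes: the geometries are those of B3LYP-D3(BJ)/def2-SVP; a reaction energy is the difference between the separate, relaxed molecules of the two sides; electronic energies in the gas phase are used throughout. The reaction energy of this step is -54.1 kcal/mol at B3LYP/def2-SVP, -59.3 kcal/mol at B3LYP-D3(BJ)/def2-SVP; the shift is -5.2 kcal/mol. Over 241 counted steps of this class, shifts run from -6.5 kcal/mol to -4.5 kcal/mol in eight cases of ten, with a median of -5.2 kcal/mol; this step is among those counted and lies inside that span. With a further step of this class in hand, take 5.2 kcal/mol off its reaction energy at B3LYP/def2-SVP to estimate the one at B3LYP-D3(BJ)/def2-SVP, usually to within 1.3 kcal/mol, that span's farthest reach from its median; such a margin covers the move from one level to the other and says nothing of the error left at the second. Worked on this step, -54.1 kcal/mol less 5.2 kcal/mol makes -59.3 kcal/mol: the value at B3LYP-D3(BJ)/def2-SVP, to the tenth.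

How often such an estimate holds was counted on some computed cases of the class; for further cases it may hold less often.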